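I start with the drawing: `C[C:8](=[S:1])[O:2][c:6]1ccccc1C1CCC1>>C[C:8]([S:1][c:6]1ccccc1C1CCC1)=[O:2]`. C8 carries a methyl group, a double bond to S1 and a single bond to O2. O2 also holds C6, a carbon of the benzene ring. The ring carbon next to C6 bears a cyclobutyl group.

The step drawn here, read from left to right, is a 1,3 shift of an aryl group from oxygen to sulfur in O-aryl thiono compounds.

Now I read the changes off both sides. C6-S1 forms and C6-O2 breaks. O2-C8 rises to a double bond, and C8-S1 drops to a single bond. The methyl group stays on C8. The cyclobutyl group stays on its ring carbon. C6 keeps its ring bonds on both sides.

That leaves two open questions for me. How high is the saddle point between these structures? And what number does each level of theory give for it? The saddle point and the minima on both sides were optimised at B3LYP-D3(BJ)/def2-SVP, and I take that as my base. Every other level is a single-point energy on those structures.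

Energies are given in electronic energy at B3LYP-D3(BJ)/def2-SVP in the gas phase and a barrier is counted from the reactant at its lowest located minimum, unless something else is named.

I begin at the base, with a barrier that comes to 41.5 kcal/mol above the reactant at its lowest located minimum, in electronic energy at B3LYP-D3(BJ)/def2-SVP in the gas phase. For the whole step I note a -10.1 kcal/mol reaction energy between the reactant and the product, each at its lowest located minimum, in electronic energy at B3LYP-D3(BJ)/def2-SVP in the gas phase.

What if I keep the functional and change only the basis set? That single point gives a barrier that comes to 41.0 kcal/mol above the reactant at its lowest located minimum, in electronic energy at B3LYP-D3(BJ)/6-31G(d)//B3LYP-D3(BJ)/def2-SVP in the gas phase. For the whole step I write down a -9.2 kcal/mol reaction energy between the reactant and the product, each at its lowest located minimum, in electronic energy at B3LYP-D3(BJ)/6-31G(d)//B3LYP-D3(BJ)/def2-SVP in the gas phase. From B3LYP-D3(BJ)/def2-SVP to B3LYP-D3(BJ)/6-31G(d)//B3LYP-D3(BJ)/def2-SVP the barrier, counted from the reactant at its lowest located minimum, moves by 0.5 kcal/mol: the two values count as about the same; both barriers are in electronic energy in the gas phase.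

Next I go back to the base basis set and change only the functional. Now I read a barrier that comes to 42.7 kcal/mol above the reactant at its lowest located minimum, in electronic energy at PBE0-D3(BJ)/def2-SVP//B3LYP-D3(BJ)/def2-SVP in the gas phase. Beside it I put a -10.3 kcal/mol reaction energy between the reactant and the product, each at its lowest located minimum, in electronic energy at PBE0-D3(BJ)/def2-SVP//B3LYP-D3(BJ)/def2-SVP in the gas phase. From B3LYP-D3(BJ)/def2-SVP to PBE0-D3(BJ)/def2-SVP//B3LYP-D3(BJ)/def2-SVP the barrier, counted from the reactant at its lowest located minimum, rises by 1.2 kcal/mol; both barriers are in electronic energy in the gas phase.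

Two levels remain, and each brings its own functional and its own basis set. I take them one at a time. The first of them gives a barrier that comes to 45.8 kcal/mol above the reactant at its lowest located minimum, in electronic energy at M06-2X/6-311+G(d,p)//B3LYP-D3(BJ)/def2-SVP in the gas phase. For the whole step it gives a -9.9 kcal/mol reaction energy between the reactant and the product, each at its lowest located minimum, in electronic energy at M06-2X/6-311+G(d,p)//B3LYP-D3(BJ)/def2-SVP in the gas phase. From B3LYP-D3(BJ)/def2-SVP to M06-2X/6-311+G(d,p)//B3LYP-D3(BJ)/def2-SVP the barrier, counted from the reactant at its lowest located minimum, rises by 4.3 kcal/mol; both barriers are in electronic energy in the gas phase.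

The second gives a barrier that comes to 44.6 kcal/mol above the reactant at its lowest located minimum, in electronic energy at ωB97X-D/def2-TZVP//B3LYP-D3(BJ)/def2-SVP in the gas phase. Its figure for the whole step is a -11.5 kcal/mol reaction energy between the reactant and the product, each at its lowest located minimum, in electronic energy at ωB97X-D/def2-TZVP//B3LYP-D3(BJ)/def2-SVP in the gas phase. From B3LYP-D3(BJ)/def2-SVP to ωB97X-D/def2-TZVP//B3LYP-D3(BJ)/def2-SVP the barrier, counted from the reactant at its lowest located minimum, rises by 3.1 kcal/mol; both barriers are in electronic energy in the gas phase.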